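Which bonds have to be made and broken in `C=CC[N+:9](=[CH2:8])[O-:1].O=C[CH:7]=[CH2:6]>>C=CC[N:9]1[CH2:8][C@@H:7](C=O)[CH2:6][O:1]1`, and what sits at the reacting atoms?

The step drawn here, read from left to right, is a 1,3-dipolar cycloaddition of a nitrone to an alkene.

Two bonds have to be made: C8-C7 and O1-C6. No pair of bonded atoms comes apart, and what goes is one bond from each of two drawn double bonds: C8-N9 drops to a single bond, and C7-C6 drops to a single bond. On the left stands the nitrone. Its N9 carries a formal positive charge and has three partners: the methylene carbon C8 through the double bond, O1 through a single bond, and the methylene carbon of an allyl group through a single bond. O1 carries a formal negative charge and has N9 as its one partner. Beside the nitrone stands the alkene, an aldehyde of three carbons: C6 is its methylene end, and C7 bears one hydrogen and the formyl group. On the right stands one molecule with no formal charges and a five-membered ring, in the ring order N9, C8, C7, C6, O1. The allyl group stays on N9, and C7 is a stereocentre, drawn as one configuration.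

The two levels differ in how the energy is computed, not in the structures: the geometries are those of B3LYP-D3(BJ)/def2-SVP; each reaction energy is taken between the separate, relaxed molecules of the two sides; all energies are electronic energies in the gas phase.

From B3LYP/def2-SVP to B3LYP-D3(BJ)/def2-SVP this step's reaction energy goes from -21.9 kcal/mol to -27.9 kcal/mol: the reaction energy shifts by -6.0 kcal/mol.

For this class (482 counted steps), the shift has its median at -7.4 kcal/mol; -9.0 kcal/mol to -6.1 kcal/mol holds eight of ten; this step, one of those counted, lies over that span.

For a further step of this class, the reaction energy at B3LYP-D3(BJ)/def2-SVP is estimated as the one at B3LYP/def2-SVP less 7.4 kcal/mol, usually to within 1.6 kcal/mol, as far as that span reaches from the median; the margin is on the shift between the two levels alone, not on how accurate either level is.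

On this step: -21.9 kcal/mol less 7.4 kcal/mol gives -29.3 kcal/mol; the calculation at B3LYP-D3(BJ)/def2-SVP has -27.9 kcal/mol; the difference, 1.4 kcal/mol, is inside the margin; since the margin is the span's longer side, a step beyond the end nearer the median can still lie inside it.

How often such an estimate holds was counted on some computed cases of the class; for further cases it may hold less often.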